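`[H]/N=[C:6](C)\[C:9](C)=[C:4](\O)[O:7]C`

Before any number is worth having, it must be clear which atoms are in play. They form a ring of four: C6, C9, C4 and O7. In the reactant `[H]/N=[C:6](C)\[C:9](C)=[C:4](\O)[O:7]C` three sides of that ring are already bonds. C6, the imine carbon, is joined to C9; C9 is double-bonded to C4; and C4 carries a hydroxyl group and the methoxy oxygen O7. The fourth side, between O7 and C6, is open.

The whole reaction is `[H]/N=[C:6](C)\[C:9](C)=[C:4](\O)[O:7]C>>[H]/N=[C:6](/C)[O:7]C.C[C:9]#[C:4]O`. Read off the drawings, C6-O7 forms, C9-C6 breaks and C4-O7 breaks. The methoxy group thus moves from C4 to C6, giving `[H]/N=C(/C)OC`, and the two carbons left over depart as `C[C:9]#[C:4]O`. In the drawn structures C4-C9 rises from a double bond to a triple bond.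

What has to be known? Where on the path does the energy peak, and how high? How do the three bonds stand at that place? Do the two breaking bonds go one after the other, and in which sequence? And what is left to happen near the product end?

Two conventions come ahead of the numbers. On the bonds, bond orders are Wiberg bond orders in the IAO basis. On the energies, what follows is electronic energy at B3LYP-D3(BJ)/def2-SVP in the gas phase wherever nothing else is named, with each barrier counted from the minimum at the reactant end of the path.

The place to inspect is the top of the path, and the things to look at there are the open side of the ring and the two sides that have to be given up. In the calculation, 65% into the stretch of the path in which the bonds change, the electronic energy at B3LYP-D3(BJ)/def2-SVP in the gas phase stands at 92.2 kcal/mol above the minimum at the reactant end of the path; C6-O7 is 1.60 Å long (bond order 0.66), C9-C6 is 1.75 Å long (0.59), C4-O7 is 2.04 Å long (0.24). This is the saddle point itself: the transition state lies at 65% of the stretch of the path in which the bonds change.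

How much does one trust a height taken from one method alone? The path itself has a barrier in electronic energy above the minimum at the reactant end of the path at B3LYP-D3(BJ)/def2-SVP in the gas phase that comes to 92.2 kcal/mol. A second method applied to the same geometries returns a barrier in electronic energy above the minimum at the reactant end of the path at ωB97M-V/def2-TZVP//B3LYP-D3(BJ)/def2-SVP in the gas phase that comes to 94.6 kcal/mol.

Next the question of sequence for the two bonds that break. Both involve the fragment that leaves as the alkyne, one at C9 and one at C4. The computed bond orders settle it: along the path C9-C6 lags behind C4-O7.

What remains is the far end of the stretch. There the points of interest are whether O7 now belongs to C6, how distant C9 has become from C6, and what energy the system still holds. The calculation finds that 98% into the stretch of the path in which the bonds change, the electronic energy at B3LYP-D3(BJ)/def2-SVP in the gas phase stands at 67.1 kcal/mol above the minimum at the reactant end of the path; C6-O7 is 1.41 Å long (bond order 0.94), C9-C6 is 2.24 Å long (0.11), C4-O7 is 2.36 Å long (0.02).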